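`FC(F)[CH2:1][OH:7].CC(=O)OC[C:5](C(F)(F)F)=[O:9]`

Two bonds have to be made here, H1-C5 and H7-O9, and two have to be broken, H1-C1 and O7-H7. You can find all of them in the reaction as drawn: `FC(F)[CH2:1][OH:7].CC(=O)OC[C:5](C(F)(F)F)=[O:9]>>FC(F)[CH:1]=[O:7].CC(=O)OC[C@H:5](C(F)(F)F)[OH:9]`. Take the left side one molecule at a time. The alcohol `[OH:7][CH2:1]C(F)F` has C1 joined to O7, and C1 also carries a difluoromethyl group; H1 is attached to C1 and H7 is attached to O7. Its partner `CC(=O)OC[C:5](=[O:9])C(F)(F)F` has C5 doubly bonded to O9, and C5 also carries a trifluoromethyl group and a methylene group linked through an oxygen to an acetyl group. The ester group keeps all its bonds as drawn.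

Now the right side. You get `[O:7]=[CH:1]C(F)F`, where C1 still carries its difluoromethyl group and C1-O7 rises to a double bond, and you get `CC(=O)OC[C@@H:5]([OH:9])C(F)(F)F`, where C5 carries the former H1, O9 carries the former H7 and C5-O9 drops to a single bond. So each of the two hydrogens changes its atom: H1 goes from C1 to C5, and H7 goes from O7 to O9.

The step drawn here, read from left to right, is an uncatalysed transfer of two hydrogens from an alcohol to a carbonyl group.

From here on we need the calculation, and you need two conventions to read it. Unless the sentence names something else, read every energy as electronic energy at B3LYP-D3(BJ)/def2-SVP in the gas phase and every barrier as measured from the complex of the two partners. Also, by bond order is meant the Wiberg bond order in the IAO basis, by charge the IAO charge.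

Now keep your eye on the two travelling atoms, H1 and H7, and on the bonds that tie them to their neighbours. In the calculation, 2% of the way along the stretch of the path in which the bonds change, the electronic energy at B3LYP-D3(BJ)/def2-SVP in the gas phase lies 9.4 kcal/mol above the complex of the two partners; H1-C5 measures 1.92 Å (bond order 0.05), H7-O9 measures 1.72 Å (0.08), H1-C1 measures 1.11 Å (0.88), O7-H7 measures 0.97 Å (0.79).

Now for the summit of this path. Where does the transition state lie? 52% of the stretch of the path in which the bonds change lies before the transition state. And judged by the bonds, is it early or late? Early or late is judged here by the bond orders: on average the four forming and breaking bonds have come 49% of their way at the transition state (early under 40%, late over 60%), which makes it central; the place on the way, in per cent of the stretch, is a second measure. How do H1-C5, H7-O9, H1-C1 and O7-H7 compare with one another there? At the transition state, H1-C5, H7-O9, H1-C1 and O7-H7 are about equally far along. How high does that saddle stand? The calculation gives a 25.8 kcal/mol barrier above the complex of the two partners, in electronic energy at B3LYP-D3(BJ)/def2-SVP in the gas phase. Beside that figure stands a 33.2 kcal/mol barrier above the complex of the two partners, in electronic energy at ωB97M-V/def2-TZVP//B3LYP-D3(BJ)/def2-SVP in the gas phase.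

Now the two bonds that have to break, H1-C1 and O7-H7. Do they change together or one after the other? Along the path H1-C1 and O7-H7 change together.

Now come back to H1 and H7, the two travelling atoms. On the calculated path, 99% of the way along the stretch of the path in which the bonds change, the electronic energy at B3LYP-D3(BJ)/def2-SVP in the gas phase lies 7.6 kcal/mol above the complex of the two partners; H1-C5 measures 1.10 Å (bond order 0.85), H7-O9 measures 0.98 Å (0.76), H1-C1 measures 1.80 Å (0.07), O7-H7 measures 1.67 Å (0.10). The path goes on beyond the point at 99% of that stretch: the energy there is still 10.3 kcal/mol above the minimum at the product end of the path. The step comes out with a -2.7 kcal/mol reaction energy between the minima at the two ends of the path, in electronic energy at B3LYP-D3(BJ)/def2-SVP in the gas phase.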